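Which bonds change in the step `[N-:7]=[N+:4]=[O:1].C/[CH:9]=[CH:8]\C1CCC1>>C[C@@H:9]1[N:7]=[N:4][O:1][C@@H:8]1C1CCC1`, and what does this step tell about a further step of its class? As drawn, from left to right, this step is a 1,3-dipolar cycloaddition of nitrous oxide to an alkene. On the alkene, each of the two doubly bonded carbons carries one hydrogen and one carbon group: C9 bears a methyl group and C8 bears a cyclobutyl group, and these two groups stand cis across C8-C9 as drawn. The carbon of the cyclobutyl group joined to C8 is a ring carbon with one hydrogen. The other molecule is a chain of three atoms, with N4 in the middle between N7 and O1. N4 carries the formal positive charge, the terminal N7 carries the formal negative charge, and O1 is doubly bonded to N4. O1-C8 forms, joining the oxygen end to the carbon with the cyclobutyl group. N7-C9 forms, joining the terminal nitrogen to the carbon with the methyl group. C8-C9 drops to a single bond, and O1-N4 drops to a single bond. The product is one molecule with a five-membered ring of O1, N4, N7, C9 and C8, in which N7 and N4 are doubly bonded. It carries no formal charges, and C8 and C9 are stereocentres as drawn. A reaction energy is the difference between the separate, relaxed molecules of the two sides; the geometries come from B3LYP-D3(BJ)/def2-SVP and stay the same at both levels; the energies are electronic, in the gas phase. This step's reaction energy reads -12.4 kcal/mol at M06-2X/def2-TZVP and -14.4 kcal/mol at ωB97M-V/def2-TZVP; that is a shift of -2.0 kcal/mol. In this class, with 284 steps counted, the shift has its median at -2.3 kcal/mol; -2.9 kcal/mol to -1.8 kcal/mol holds eight of ten; this step, one of those counted, lies inside that span. With a further step of this class in hand, take 2.3 kcal/mol off its reaction energy at M06-2X/def2-TZVP to estimate the one at ωB97M-V/def2-TZVP, usually to within 0.6 kcal/mol, as far as that span reaches from the median; such a margin covers the move from one level to the other and says nothing of the error left at the second. Worked on this step, -12.4 kcal/mol less 2.3 kcal/mol makes -14.7 kcal/mol, where ωB97M-V/def2-TZVP gives -14.4 kcal/mol, a gap of 0.3 kcal/mol, inside the margin; without the median shift the two values lie 2.0 kcal/mol apart.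

How often such an estimate holds was counted on some computed cases of the class; for further cases it may hold less often.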